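Look at what is drawn today: `[N-:9]=[N+:6]=[O:7].C=CC(=O)OC[CH:2]=[CH2:3]>>C=CC(=O)OC[C@@H:2]1[N:9]=[N:6][O:7][CH2:3]1`. Start with the left partner. It is a chain of three atoms, N9, N6 and O7, with the formal negative charge on N9 and the formal positive charge on N6. What sits on the reacting carbons of the other molecule? C3 is a bare methylene end with no group on it. C2 bears one hydrogen and a methylene link to the ester oxygen, and beyond the ester group stands a second carbon-carbon double bond, drawn alike on both sides of the arrow.

Which bonds must change? Two bonds form, O7-C3 and N9-C2, and a ring closes through C2, N9, N6, O7 and C3. C3-C2 drops to a single bond, and so does O7-N6. The step drawn here, read from left to right, is a 1,3-dipolar cycloaddition of nitrous oxide to an alkene. At the saddle point the reacting atoms form a ring of five atoms.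

The saddle point and the minima on both sides were optimised at B3LYP-D3(BJ)/def2-SVP, and every other level you meet today is a single point on those geometries. What is open? How high is the barrier? How far does its value differ from level to level? And what of the reaction energy? Unless the sentence names something else, read every energy as electronic energy at B3LYP-D3(BJ)/def2-SVP in the gas phase and every barrier as measured from the separated molecules.

Take the shifts, level by level, ahead of the barriers themselves. What does the opening single point do? In electronic energy in the gas phase, the change from B3LYP-D3(BJ)/def2-SVP to B3LYP/6-31G(d)//B3LYP-D3(BJ)/def2-SVP raises the barrier, counted from the separated molecules, by 2.3 kcal/mol. The next level keeps that basis set. What does it do? In electronic energy in the gas phase, the change from B3LYP-D3(BJ)/def2-SVP to B3LYP-D3(BJ)/6-31G(d)//B3LYP-D3(BJ)/def2-SVP lowers the barrier, counted from the separated molecules, by 2.8 kcal/mol. Now another functional with another basis set. In electronic energy in the gas phase, the change from B3LYP-D3(BJ)/def2-SVP to M06-2X/6-311+G(d,p)//B3LYP-D3(BJ)/def2-SVP raises the barrier, counted from the separated molecules, by 5.1 kcal/mol. Back to the basis set of the geometry's own level, with another functional again. In electronic energy in the gas phase, the change from B3LYP-D3(BJ)/def2-SVP to PBE0-D3(BJ)/def2-SVP//B3LYP-D3(BJ)/def2-SVP moves the barrier, counted from the separated molecules, by 0.8 kcal/mol: the two values count as about the same. Keep that functional and change the basis set. In electronic energy in the gas phase, the change from B3LYP-D3(BJ)/def2-SVP to PBE0-D3(BJ)/def2-TZVP//B3LYP-D3(BJ)/def2-SVP raises the barrier, counted from the separated molecules, by 3.2 kcal/mol.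

Now the barriers themselves, in the same order of levels. Level after level on the same structures (the saddle point and the minima on both sides, from B3LYP-D3(BJ)/def2-SVP), the barrier in electronic energy above the separated molecules in the gas phase reads 22.1 kcal/mol at B3LYP-D3(BJ)/def2-SVP, 24.4 kcal/mol at B3LYP/6-31G(d), 19.3 kcal/mol at B3LYP-D3(BJ)/6-31G(d), 27.2 kcal/mol at M06-2X/6-311+G(d,p), 22.9 kcal/mol at PBE0-D3(BJ)/def2-SVP and 25.3 kcal/mol at PBE0-D3(BJ)/def2-TZVP.

And the reaction energy, in that order again? For the step as a whole the calculation gives a -8.4 kcal/mol reaction energy in electronic energy between the separate, relaxed molecules of the two sides at B3LYP-D3(BJ)/def2-SVP in the gas phase. The opening two single points give a -9.1 kcal/mol reaction energy in electronic energy between the separate, relaxed molecules of the two sides at B3LYP/6-31G(d)//B3LYP-D3(BJ)/def2-SVP in the gas phase and a -13.6 kcal/mol reaction energy in electronic energy between the separate, relaxed molecules of the two sides at B3LYP-D3(BJ)/6-31G(d)//B3LYP-D3(BJ)/def2-SVP in the gas phase. The third comes out as a -13.3 kcal/mol reaction energy in electronic energy between the separate, relaxed molecules of the two sides at M06-2X/6-311+G(d,p)//B3LYP-D3(BJ)/def2-SVP in the gas phase. The closing two give a -13.0 kcal/mol reaction energy in electronic energy between the separate, relaxed molecules of the two sides at PBE0-D3(BJ)/def2-SVP//B3LYP-D3(BJ)/def2-SVP in the gas phase and a -10.9 kcal/mol reaction energy in electronic energy between the separate, relaxed molecules of the two sides at PBE0-D3(BJ)/def2-TZVP//B3LYP-D3(BJ)/def2-SVP in the gas phase.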